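In `CCOC(=O)C[CH2:8][C:7](=O)[N:2]=[N+:3]=[N-:5]` the carbonyl carbon C7 carries an oxygen, the methylene carbon C8 and the azide chain N2, N3, N5, in which N3 bears the formal positive charge and N5 the formal negative charge. A second methylene links C8 to the ethyl ester group, and that part of the chain stands unchanged on both sides of the step as drawn: `CCOC(=O)C[CH2:8][C:7](=O)[N:2]=[N+:3]=[N-:5]>>CCOC(=O)C[CH2:8][N:2]=[C:7]=O.[N:3]#[N:5]`. As drawn, from left to right, this step is a Curtius rearrangement.

The right-hand side holds two molecules, `CCOC(=O)C[CH2:8][N:2]=[C:7]=O` and `[N:3]#[N:5]`. Reading the two sides against each other, two bonds break and one forms. C8-C7 breaks and C8-N2 forms, so C8 passes from C7 to N2. N2-N3 breaks, and N3 and N5 leave as a molecule of nitrogen. N3-N5 goes from a double to a triple bond, C7-N2 gains double-bond character, and on the right C7 stands between N2 and the oxygen. How high does the saddle point between these two sides stand? How far does that height differ from level to level on the same structures? What energy separates the two sides at each level?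

The saddle point and the minima on both sides were optimised at B3LYP-D3(BJ)/def2-SVP. The level is B3LYP-D3(BJ)/def2-SVP in the gas phase and the energies are given in electronic energy, unless something else is named; a barrier is counted from the reactant at its lowest located minimum. The calculation places the saddle point at a 37.5 kcal/mol barrier in electronic energy above the reactant at its lowest located minimum at B3LYP-D3(BJ)/def2-SVP in the gas phase. Every other level enters as a single point on those same geometries. The first of these single points yields a 37.6 kcal/mol barrier in electronic energy above the reactant at its lowest located minimum at PBE0-D3(BJ)/def2-TZVP//B3LYP-D3(BJ)/def2-SVP in the gas phase. Next comes a 29.4 kcal/mol barrier in electronic energy above the reactant at its lowest located minimum at ωB97M-V/def2-TZVP//B3LYP-D3(BJ)/def2-SVP in the gas phase. The third single point returns a 33.7 kcal/mol barrier in electronic energy above the reactant at its lowest located minimum at ωB97X-D/6-311+G(d,p)//B3LYP-D3(BJ)/def2-SVP in the gas phase.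

Now the reaction energies. For the step as drawn, the starting figure is a reaction energy of -42.8 kcal/mol in electronic energy between the separate, relaxed molecules of the two sides at B3LYP-D3(BJ)/def2-SVP in the gas phase. The first single point yields a reaction energy of -41.4 kcal/mol in electronic energy between the separate, relaxed molecules of the two sides at PBE0-D3(BJ)/def2-TZVP//B3LYP-D3(BJ)/def2-SVP in the gas phase. Next comes a reaction energy of -50.8 kcal/mol in electronic energy between the separate, relaxed molecules of the two sides at ωB97M-V/def2-TZVP//B3LYP-D3(BJ)/def2-SVP in the gas phase. The third single point returns a reaction energy of -49.2 kcal/mol in electronic energy between the separate, relaxed molecules of the two sides at ωB97X-D/6-311+G(d,p)//B3LYP-D3(BJ)/def2-SVP in the gas phase.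

What remains is the distance of each single point from the level of the geometry, taken in the same order and for the saddle point alone. For the first single point, in electronic energy in the gas phase, the change from B3LYP-D3(BJ)/def2-SVP to PBE0-D3(BJ)/def2-TZVP//B3LYP-D3(BJ)/def2-SVP moves the barrier, counted from the reactant at its lowest located minimum, by 0.1 kcal/mol, which counts as about the same. For the second, in electronic energy in the gas phase, the change from B3LYP-D3(BJ)/def2-SVP to ωB97M-V/def2-TZVP//B3LYP-D3(BJ)/def2-SVP lowers the barrier, counted from the reactant at its lowest located minimum, by 8.0 kcal/mol. For the third, in electronic energy in the gas phase, the change from B3LYP-D3(BJ)/def2-SVP to ωB97X-D/6-311+G(d,p)//B3LYP-D3(BJ)/def2-SVP lowers the barrier, counted from the reactant at its lowest located minimum, by 3.8 kcal/mol.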